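Which bonds have to be made and broken, named by their atom labels, stands in the reaction as drawn: `[O:3]=[CH2:5].C[CH2:6][C:9](C)(N)[NH2:1]>>[H]/[N:1]=[C:9](\C)N.C[CH2:6][CH2:5][OH:3]`. A carbon-carbon bond forms, a hydrogen-oxygen bond forms, a carbon-carbon bond breaks, a hydrogen-nitrogen bond breaks, a carbon-nitrogen single bond becomes a double bond and a carbon-oxygen double bond becomes a single bond: this step and the other members of its class, steps that start from two molecules, taken from a public data set and computed anew, share this pattern of bonds. The sorting looks at the changing bonds and at which of them share an atom, at nothing beyond in the molecules; the members hold up to 10 non-hydrogen atoms. Formaldehyde brings C5 and O3, joined by a double bond, with two hydrogens on C5. The other molecule is a diamine. Its C9 bears no hydrogen and carries four groups: a methyl group, an amino group, the amino nitrogen N1, and the methylene carbon C6, which has two hydrogens and ends in a methyl group. N1 holds two hydrogens, and one of them is H1. The ethyl group built on C6 changes its partner: C6-C9 breaks and C5-C6 forms. H1 changes its partner as well: H1-N1 breaks and O3-H1 forms. C5-O3 drops to a single bond, and C9-N1 rises to a double bond. At the saddle point the reacting atoms form a ring of six atoms, holding C5, O3, H1, N1, C9 and C6. New in the products are the imine nitrogen N1 of acetamidine and the hydroxyl group on O3 of propanol, whose C5 now bears the ethyl group. Electronic energies in the gas phase, barriers from the separated molecules; both levels on geometries from B3LYP-D3(BJ)/def2-SVP. This step's barrier reads 48.1 kcal/mol at B3LYP/def2-SVP and 42.3 kcal/mol at B3LYP-D3(BJ)/def2-SVP, a move by -5.8 kcal/mol. That move has a median of -7.1 kcal/mol in its class (98 steps computed alike) and runs from -8.4 kcal/mol to -5.4 kcal/mol in eight of ten: this step lies inside that span. What to allow for on a next step of this class computed alike: 1.7 kcal/mol around the barrier at B3LYP/def2-SVP with the class's median added, as in eight of ten or more of these steps. With nothing added this step's barriers at B3LYP/def2-SVP and at B3LYP-D3(BJ)/def2-SVP lie 5.8 kcal/mol apart; adding the median gives 41.0 kcal/mol and leaves 1.3 kcal/mol: within the allowance. The 98 steps counted include this step.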